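What sits on the reacting atoms? One partner, `[CH:4]#[N+:2][CH2-:6]`, is a chain of three heavy atoms. C4 at one end carries a single hydrogen and is joined by a triple bond to N2, which bears a formal positive charge. C6 at the other end is a methylene group with a formal negative charge. The other partner, `COc1cccc(C[C:1]#[CH:8])c1`, is a terminal alkyne. C8 carries hydrogen and nothing else. C1 carries a methylene group, and that methylene links the triple bond to a benzene ring with a methoxy group in the meta position.

What has to be known next is which end meets which. Both ends of the chain must bond to the alkyne, and there are two ways to lay the chain across C1-C8. Path 2 is drawn as `[CH:4]#[N+:2][CH2-:6].COc1cccc(C[C:1]#[CH:8])c1>>COc1cccc(C[C:1]2=[CH:8][CH2:6][N:2]=[CH:4]2)c1`. Its new bonds are C4-C1 and C6-C8. Path 1 is drawn as `[CH:4]#[N+:2][CH2-:6].COc1cccc(C[C:1]#[CH:8])c1>>COc1cccc(C[C:1]2=[CH:8][CH:4]=[N:2][CH2:6]2)c1`. Its new bonds are C4-C8 and C6-C1. Each drawn product, `COc1cccc(C[C:1]2=[CH:8][CH2:6][N:2]=[CH:4]2)c1` and `COc1cccc(C[C:1]2=[CH:8][CH:4]=[N:2][CH2:6]2)c1`, has a five-membered ring with one nitrogen. The drawings differ in one point: C6 ends up bonded to the ring carbon with hydrogen on path 2, and to the ring carbon with the benzylic substituent on path 1.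

Can the structures alone decide between the two? The forecaster reasoned, probably mistakenly, that C6 would be the nucleophilic end of the chain; in a simple nitrile ylide like this one, that end is usually the nitrile carbon, C4. It thought that the filled orbital of the chain would meet the empty orbital of the alkyne. On that reasoning, C6 should bond where that empty orbital has its larger lobe. The forecaster argued, again probably mistakenly, that the alkyl substituent would push that lobe onto C8; an alkyl group usually leaves the empty orbital about even or slightly larger on the substituted carbon, C1. It also reasoned that the substituent on C1 would leave C8 as the open end of the alkyne. On those premises, path 2 should suit both preferences, and the slim carbon C4 would take the substituted end. Path 1 would send C6 onto the substituted C1, and that approach should cost some energy. The forecaster expected that path 2 would have the lower barrier.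

The setting, unless another is named: electronic energy, ωB97M-V/def2-TZVP//B3LYP-D3(BJ)/def2-SVP, the gas phase, with a barrier measured from the separated molecules. The blind forecast that path 2 would have the lower barrier does not hold: the barrier in electronic energy above the separated molecules at ωB97M-V/def2-TZVP//B3LYP-D3(BJ)/def2-SVP in the gas phase on path 1, 8.7 kcal/mol, and that on path 2, 8.0 kcal/mol, are about the same.

That leaves the transition states themselves. How far has each new bond come? By bond order is meant the Wiberg bond order in the IAO basis, at B3LYP-D3(BJ)/def2-SVP. C4-C1 has made 19% of its change in bond order at the transition state of path 2, and C6-C8 has made 21% of its change in bond order. Does either of these two bonds stand out? At the transition state of path 2, C6-C8 and C4-C1 are about equally far along. The same two questions go to path 1. C4-C8 has made 21% of its change in bond order at the transition state of path 1, and C6-C1 has made 21% of its change in bond order. And the balance there? C6-C1 and C4-C8 are about equally far along at the transition state of path 1. Where do these saddle points stand along the way from the partners to the rings? The transition state is early in both paths. Is there any difference between the two in the forming bonds as a whole? The two paths are about the same in the mean share of their change in bond order that the two forming bonds have made and the synchronicity, all at the transition state.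

What remains is the size of the gap between the barriers. The barrier in electronic energy above the separated molecules at ωB97M-V/def2-TZVP//B3LYP-D3(BJ)/def2-SVP in the gas phase of path 2 and that of path 1 lie 0.7 kcal/mol apart, which counts as about the same. Can a gap of that size single out a path? Path 2 and path 1 lie too close to name a winner. Do the ends of the paths part them? The reaction energy in electronic energy between the separate, relaxed molecules of the two sides at ωB97M-V/def2-TZVP//B3LYP-D3(BJ)/def2-SVP in the gas phase on path 1, -96.0 kcal/mol, and that on path 2, -95.6 kcal/mol, are about the same. One check is left: how much do these barriers hang on the method behind them? The barrier in electronic energy above the separated molecules at B3LYP-D3(BJ)/def2-SVP in the gas phase on path 1, 6.2 kcal/mol, and that on path 2, 5.7 kcal/mol, are about the same.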